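How high is the barrier of this step, and is that one figure or several?

Let us begin with the groups on the drawing, `CCO[C:6]1=[C:9](Cl)[C@@H:8]2CC[C@H:2]1[C:3]2=[O:7]>>CCO[C:6]1=[CH:2]CC[CH:8]=[C:9]1Cl.[C-:3]#[O+:7]`. In the reactant, C3 carries O7 as a ketone, and its two carbon neighbours are C2 and C8. Each of those two is a bridgehead bearing one hydrogen. Next to C8 stands C9, which bears the chlorine. Next to C2 stands C6, which bears the ethoxy group. C6 and C9 are joined by the carbon-carbon double bond of the skeleton, and a chain of two methylene groups links C8 to C2. So a six-membered ring runs through C2, C6, C9, C8 and the two methylene carbons, and C3 forms a one-atom bridge across it. That bridge also closes two five-membered rings: one through C3, C2, C6, C9 and C8, the other through C3, C2, the two methylene carbons and C8.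

Now set the two sides of the arrow next to each other. The product side shows the six-membered ring with C3 gone from it, and a separate molecule of carbon monoxide that holds C3 and O7. So C8-C3 breaks and C2-C3 breaks, in the same step. C8-C9 rises to a double bond, C6-C2 rises to a double bond, and C9-C6 drops to a single bond. The ring therefore ends as a diene, with the ethoxy group and the chlorine on its two inner carbons, C6 and C9. C3-O7, a double bond in the ketone, is drawn as a triple bond in carbon monoxide, with a formal negative charge on C3 and a formal positive charge on O7. Two bonds break here, and no new bond forms between atoms that were apart. The ethoxy group, the chlorine and the two methylene groups stay attached as drawn.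

Each number in a solvent rests on single points at the gas-phase geometries, in electronic energy at B3LYP-D3(BJ)/def2-SVP, and is set against the gas phase; the barrier is counted from the minimum at the reactant end of the path; up to 0.5 kcal/mol counts as about the same. The calculation gives a barrier of 33.9 kcal/mol in the gas phase. The conductor-like model raises the barrier by 1.5 kcal/mol in acetonitrile and raises it by 0.8 kcal/mol in toluene. SMD raises the barrier by 2.8 kcal/mol in acetonitrile and raises it by 2.2 kcal/mol in toluene. Between the conductor-like model and SMD the barrier differs most for toluene: by 1.4 kcal/mol, SMD's being the higher. Charges are IAO charges. The labelled atoms are, as drawn, the ketone carbon C3 and its oxygen O7, the bridgehead carbons C2 and C8, and the ring carbons C6 and C9; at them C8-C3 and C2-C3 break, C8-C9 and C6-C2 rise to double bonds, C9-C6 drops to a single bond, and C3-O7 becomes the triple bond of carbon monoxide. Signs aside, the labelled atoms bear 0.38 e less charge at the transition state than at the reactant end of the path. Take the 7,221 steps computed alike whose labelled atoms bear over 0.10 e less charge, signs aside, at the transition state: in every 100 of them acetonitrile in the conductor-like model lowers the barrier in 31, leaves it about the same in 37 and raises it in 32; this step is among the 32 with the higher barrier; in SMD acetonitrile raises this step's barrier.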